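`C=C[C:7]#[N+:5][O-:6].CC/[CH:1]=[CH:8]/[N+](=O)[O-]>>C=C[C:7]1=[N:5][O:6][C@@H:8]([N+](=O)[O-])[C@@H:1]1CC`

`C=C[C:7]#[N+:5][O-:6].O=[N+]([O-])/[CH:8]=[CH:1]/C(F)(F)F>>C=C[C:7]1=[N:5][O:6][C@H:8]([N+](=O)[O-])[C@H:1]1C(F)(F)F`

One class holds both reactions shown: taken from left to right as drawn, either one is a 1,3-dipolar cycloaddition of a nitrile oxide to an alkene.

The single change between the two reactions is the group on C1: the ethyl member carries an ethyl group there, the trifluoromethyl member a trifluoromethyl group. On the left-hand side of each stand two molecules. One, the same in both members, is the nitrile oxide: a vinyl group on C7 and the chain C7, N5, O6, with a triple bond between C7 and N5, a plus charge on N5 and a minus charge on O6. The other is the alkene, with the double bond C1-C8, a nitro group on C8 and the varied group on C1. On the right-hand side of each stands one molecule, built around a five-membered ring of C7, N5, O6, C8 and C1. Two bonds are new there, in both members: C7-C1 forms and O6-C8 forms. C1-C8 drops to a single bond, and C7-N5 is drawn as a double bond on this side. The plus and minus charges on N5 and O6 are gone. No link between atoms is lost. The varied group sits on C1 on both sides, directly on an atom whose bonds change: an alkene carbon on the left, a ring carbon bonded to C7 and C8 on the right.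

Gas phase and electronic energy are common to the four reaction energies; right-hand side less left-hand side, taken between the separate, relaxed molecules of the two sides: that is either member's reaction energy; a difference of 1.0 kcal/mol or less is too close to call; above that, the lower reaction energy is the more negative or less positive one; the same structures, those optimised at B3LYP-D3(BJ)/def2-SVP, are used at both levels. The ethyl member has a reaction energy of -34.8 kcal/mol at B3LYP/def2-SVP, the trifluoromethyl member one of -38.1 kcal/mol: the trifluoromethyl member is lower in reaction energy by 3.3 kcal/mol. For the reaction energy at B3LYP-D3(BJ)/def2-SVP the calculation returns -42.5 kcal/mol for the ethyl member and -45.7 kcal/mol for the trifluoromethyl member; the two differ by 3.2 kcal/mol, with the trifluoromethyl member the lower. The trifluoromethyl member's reaction energy less the ethyl member's equals the energy of an exchange on paper, in which the trifluoromethyl member's reaction runs forwards and the ethyl member's backwards. The ethyl member's reaction energy shifts by -7.7 kcal/mol between B3LYP/def2-SVP and B3LYP-D3(BJ)/def2-SVP; the trifluoromethyl member's shifts by -7.6 kcal/mol: the difference goes from -3.3 kcal/mol to -3.2 kcal/mol, a change of 0.1 kcal/mol. In this class, where 865 pairs of 961 reactions are counted, the median shift of a reaction energy is 7.4 kcal/mol in size, the median change of a difference 0.6 kcal/mol; eight in ten differences change by 1.3 kcal/mol or less; for the 597 pairs that can be ranked at B3LYP/def2-SVP, the ranking at B3LYP-D3(BJ)/def2-SVP is the same in 528, reversed in 8 and too close to call in 61; this pair was itself counted. Given a further pair from this class, the difference at B3LYP-D3(BJ)/def2-SVP can be put equal to the one at B3LYP/def2-SVP, a rule that is off by 1.3 kcal/mol or less eight times out of ten; the ranking is kept in 528 of 597 ranked pairs; the 0.6 kcal/mol of a difference compares with 7.4 kcal/mol for a reaction energy on its own: at least double; the accuracy of either level is not what these counts test. This pair's own difference changes by 0.1 kcal/mol between the two settings, within the rule's 1.3 kcal/mol; the ranking is the same both times: the trifluoromethyl member lies lower at B3LYP/def2-SVP and at B3LYP-D3(BJ)/def2-SVP.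

How often such an estimate holds was counted on some computed cases of the class; for further cases it may hold less often.

On the same geometries the more reliable ωB97M-V/def2-TZVP gives reaction energies of -50.4 kcal/mol for the ethyl member and -51.7 kcal/mol for the trifluoromethyl member.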